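Here is the problem as it is set. Carbon monoxide and an alkenyl hydrazine give one product, `[C-:2]#[O+:7].C=C(C)[C:3](=C)[NH:5]N>>C=C(C)[C:3](=C)[C:2](=[O:7])[NH:5]N`. How high is the barrier, and where between reactants and product does the transition state stand? The level is B3LYP-D3/TZVP in the gas phase and the energies are given in electronic energy, unless something else is named; a barrier is counted from the separate reactants, each as the data set optimised it on its own. The energies are the RGD1 data set's own, at B3LYP-D3/TZVP; the set assigned the saddle point to this reaction with a trained classifier and reports no path followed from it at a DFT level; bond orders and charges are ours, at B3LYP-D3(BJ)/def2-SVP on the data set's geometries.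

We begin with the drawings. In the reactants `[C-:2]#[O+:7]` is a molecule of its own, and in `C=C(C)[C:3](=C)[NH:5]N` the nitrogen N5 is bonded to C3. C3 carries a terminal methylene group by a double bond and an isopropenyl group beside it, and N5 carries one hydrogen and the second nitrogen. In the product `C=C(C)[C:3](=C)[C:2](=[O:7])[NH:5]N` the carbon C2 stands between those two atoms. So C2-C3 forms, N5-C2 forms, and N5-C3 breaks. C2, C3 and N5 are the reacting atoms, and at the saddle point they make a ring of three. No metal and no other helper is drawn anywhere.

What should such a three-membered arrangement look like? The forecaster reasoned that the lone pair on N5 would engage the carbon of carbon monoxide, since N5 was thought to be the nucleophilic site next to the breaking bond. The forecaster pictured the alkenyl carbon C3 then shifting from nitrogen to the carbonyl carbon. From this it expected a fairly developed N5-C2 contact at the transition state, and it expected C2-C3 to be the stretched one of the two new bonds.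

We put up the geometry next. The saddle point shows 1.98 Å for C2-C3 and 1.54 Å for N5-C2 and 1.84 Å for N5-C3 at the transition state. On the carbon-carbon contact, the forecast of 2.10 Å for C2-C3 is 0.12 Å longer than the calculated value and counts as a hit. On the nitrogen-carbon contact, the forecast of 1.60 Å for N5-C2 is 0.06 Å longer than the calculated value and counts as a hit.

Distances are one measure, and bond orders are the other; by bond order is meant the Wiberg bond order in the IAO basis, by charge the IAO charge, at B3LYP-D3(BJ)/def2-SVP on the data set's geometries. At the new bonds, the bond order of C2-C3 at the transition state, 0.42, is smaller than that of N5-C2, 0.89. The bond that breaks has an N5-C3 bond order of 0.53 at the transition state, and the carbonyl keeps a C2-O7 bond order of 1.88. As shares of the change between the two sides: C2-C3 has made 46% of its change in bond order, N5-C2 has made 73% of its change in bond order, and N5-C3 has made 53% of its change in bond order. Over the whole ring, on average the three forming and breaking bonds stand at 57% of their change in bond order. That gives us the second thing we were asked for: the transition state is central.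

Now the height. The forecaster thought the trigonal migrating carbon should ease the shift somewhat, because its pi system could overlap with the forming bond. It also reasoned that the second vinyl group and the extra nitrogen would spread the charge on the hydrazine fragment. Against that, the forecaster argued that cleaving the nitrogen-carbon bond while bending carbon monoxide out of its triple-bonded state should be very costly.

For the climb the calculation gives a 73.4 kcal/mol barrier in electronic energy at B3LYP-D3/TZVP in the gas phase (above the separate reactants, each as the data set optimised it on its own). On that height, the blind forecast of 52.0 kcal/mol for the barrier in electronic energy at B3LYP-D3/TZVP in the gas phase (above the separate reactants, each as the data set optimised it on its own) lies 21.4 kcal/mol under the calculated value.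

What lies on the other side of the saddle point? For the overall change the calculation gives a -24.6 kcal/mol reaction energy in electronic energy at B3LYP-D3/TZVP in the gas phase (between the molecules of the two sides, each as the data set optimised it on its own). For the way back, out of the hydrazide, it gives a reverse barrier in electronic energy at B3LYP-D3/TZVP in the gas phase (above the product as the data set optimised it on its own) that comes to 98.0 kcal/mol.

In short: a barrier of 73.4 kcal/mol in electronic energy at B3LYP-D3/TZVP in the gas phase (above the separate reactants, each as the data set optimised it on its own); a central transition state. A second calculation, at the more reliable ωB97M-V/def2-TZVP//B3LYP-D3(BJ)/def2-SVP and with each molecule at its lowest located minimum, gives this step a forward barrier of 82.9 kcal/mol.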